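`CC(C)(O)[CH:8]([OH:1])[C:2](O)=[O:4]`

Which atoms make up the ring in which the bonds change? At the saddle point the reacting atoms form a ring of six: C8, H8, C2, O4, H1 and O1.

The reaction as drawn is `CC(C)(O)[CH:8]([OH:1])[C:2](O)=[O:4]>>CC(C)(O)[C:8](=[O:1])[CH:2](O)[OH:4]`. Sorted by what happens to the bonds, this step stands with steps that start from one molecule, from two public data sets, recomputed at one level, in which likewise a carbon-hydrogen bond forms, a hydrogen-oxygen bond forms, a carbon-hydrogen bond breaks, a hydrogen-oxygen bond breaks, a carbon-oxygen single bond becomes a double bond and a carbon-oxygen double bond becomes a single bond. Membership goes by the changing bonds and by which of them share an atom, not by what else the molecule bears; the largest member has 10 non-hydrogen atoms.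

What is the reactant? It is a carboxylic acid, and it reacts alone. C2 is the acid carbon: it bears the doubly bonded O4 and a hydroxyl group. C8 is joined to C2 and carries H8 and the hydroxyl group O1-H1. The third neighbour of C8 is a carbon that holds two methyl groups and a hydroxyl group.

Does either side carry a formal charge? Both structures are drawn neutral.

What becomes of the two reacting hydrogens? H8 starts on carbon and ends on carbon: C8-H8 breaks and C2-H8 forms. H1 starts on oxygen and ends on oxygen: O1-H1 breaks and O4-H1 forms.

What becomes of the two carbon-oxygen bonds in the ring? C8-O1 rises to a double bond, and C2-O4 drops to a single bond.

What is new in the product? C8 is a ketone carbon, and C2 is the carbon of a geminal diol that also bears the former H8.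

In this class one molecule passes through the saddle point; its barriers here are measured from the minimum at the reactant end of the path, at B3LYP-D3(BJ)/def2-SVP, gas phase, on that level's own geometries and harmonic frequencies. A barrier with zero-point energy is the electronic barrier plus the change in the energy that vibrations retain at absolute zero. A correction of -4.1 kcal/mol leads from this step's barrier of 56.4 kcal/mol in electronic energy to 52.3 kcal/mol with zero-point energy. Among 76 steps of this class the correction runs from -5.1 kcal/mol to -3.3 kcal/mol in four cases of five, with -4.2 kcal/mol as its median; the step told here lies inside that range. Taking 4.2 kcal/mol off the electronic barrier of each of these steps gave the one with zero-point energy to within 0.9 kcal/mol in at least four cases in five: the margin to keep. What the median correction gives here, 52.2 kcal/mol, misses the computed 52.3 kcal/mol by 0.1 kcal/mol: inside the margin.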